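Student: How high is the barrier for closing `C/N=C(\C)C=C=O` to the ring `CC1=CC(=O)N1C`, and what does the saddle point look like?

Tutor: Let us begin where a forecaster began who saw only the drawn structures. The forecaster pictured the lone pair on the imine nitrogen reaching for the central carbon of the ketene unit. It reasoned that this lone pair and an empty orbital on the ketene carbon would meet without real twisting of the chain ends. The forecaster concluded that such a closure should be easier than a true conrotatory closure. Against this, the forecaster thought that building a small ring with a double bond inside it and a carbonyl group on it would cost energy. The forecaster judged that the methyl group on nitrogen should help the attack somewhat, and it thought that the methyl group on carbon would not get in the way. Weighing ease of approach against the cost of the ring, the forecaster guessed a barrier of middling height. For the geometry, the forecaster argued that the electrons would reorganise smoothly, so it expected a rather long forming bond at the saddle point. As to position along the path, its guess was a central transition state.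

Now read the structures yourself. In the labelled reaction `C/[N:5]=[C:3](\C)[CH:6]=[C:1]=O>>C[N:5]1[C:1](=O)[CH:6]=[C:3]1C` only one new bond is drawn: N5-C1 forms, and the product holds a ring of four atoms. C3-N5 drops to a single bond, C3-C6 rises to a double bond, and C6-C1 drops to a single bond.

The geometry comes next. The optimised saddle point has N5-C1 at 1.88 Å at the transition state, and the ring at the end shows N5-C1 at 1.47 Å at the product end of the path. On this distance, the blind forecast of 1.90 Å for N5-C1 at the transition state was 0.02 Å too long, which counts as a hit.

How far have the bonds come at that point? A convention is needed here: charges are IAO charges and bond orders are Wiberg bond orders in the IAO basis, at B3LYP-D3(BJ)/def2-SVP. The new bond shows a bond order of 0.50 for N5-C1 at the transition state, and N5-C1 has made 51% of its change in bond order. Around the ring one finds a bond order of 1.31 for C6-C1, a bond order of 1.27 for C3-C6 and a bond order of 1.48 for C3-N5. Along the path the bonds change in one stage. The blind forecast that the transition state would be central holds: the transition state is central.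

That leaves the energies, and again a convention: the level is ωB97M-V/def2-TZVP//B3LYP-D3(BJ)/def2-SVP in the gas phase and the energies are given in electronic energy, unless something else is named; a barrier is counted from the minimum at the reactant end of the path. Between the two ends the calculation finds a reaction energy in electronic energy between the minima at the two ends of the path at ωB97M-V/def2-TZVP//B3LYP-D3(BJ)/def2-SVP in the gas phase that comes to 3.6 kcal/mol. Two other functionals were tried for the climb. One gives a 13.5 kcal/mol barrier in electronic energy above the minimum at the reactant end of the path at B3LYP-D3(BJ)/def2-SVP in the gas phase. The other yields a 16.8 kcal/mol barrier in electronic energy above the minimum at the reactant end of the path at M06-2X/def2-TZVP//B3LYP-D3(BJ)/def2-SVP in the gas phase. The value to answer your question with is a 15.1 kcal/mol barrier in electronic energy above the minimum at the reactant end of the path at ωB97M-V/def2-TZVP//B3LYP-D3(BJ)/def2-SVP in the gas phase. Regarding the height of the climb, the blind forecast of 20.0 kcal/mol for the barrier in electronic energy above the minimum at the reactant end of the path at ωB97M-V/def2-TZVP//B3LYP-D3(BJ)/def2-SVP in the gas phase was 4.9 kcal/mol too high.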